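Let's start from what you can read off the two structures, keeping an eye on the groups on and next to the reacting atoms: `COC(=O)[N-:6]/[N+:3](C)=[N:2]/C.CC(=O)O[CH:7]=[CH2:9]>>COC(=O)[N:6]1[N:3](C)[N:2](C)[CH2:9][C@@H:7]1OC(C)=O`. As drawn, from left to right, this step is a 1,3-dipolar cycloaddition of an azimine to an alkene.

What do you have on the left? The first molecule is a chain of three nitrogens: N6, N3 and N2. N6 stands at one end of that chain and bears a methoxycarbonyl group and the formal negative charge. N3, the middle atom, bears a methyl group and the formal positive charge, and a double bond joins it to N2. N2, at the other end, bears a methyl group of its own. The second molecule is vinyl acetate, with its double bond between C7 and C9. C7 bears the acetoxy group through oxygen, along with one hydrogen, and C9 is a methylene end.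

Which bonds change? The bond N2-C9 forms, and in the same step the bond N6-C7 forms. N2-N3 drops to a single bond, and C9-C7 drops to a single bond.

What does the product look like? It has a five-membered ring of N6, N3, N2, C9 and C7, and it carries no formal charges. C7 is drawn as a stereocentre with one defined configuration, and its acetoxy group stands right beside N6.

A solvent model enters by single points alone, on the geometries optimised in the gas phase; barriers are heights above the separated molecules; barriers are told in electronic energy, at B3LYP-D3(BJ)/def2-SVP. This step's numbers are for its endo transition state. For this step a barrier of 5.6 kcal/mol in the gas phase stands beside one of 12.4 kcal/mol in a conductor-like polarizable continuum model of acetonitrile, a shift of +6.8 kcal/mol with the change of medium. Among the steps counted for the class, 203 in all, the same change of medium shifts the barrier by +4.1 kcal/mol in the median, and by +1.7 kcal/mol to +6.3 kcal/mol in eight of ten; this step, itself counted, lies above that span. Where a further step of this class comes in, to get the barrier in the conductor-like model of acetonitrile, add 4.1 kcal/mol to the one in the gas phase; the margin on that is 2.4 kcal/mol, the span's greatest distance from the median; the margin is as wide as the shift scatters in the class and says nothing of a model's accuracy; the margin of this class is larger than half of its median shift (2.4 kcal/mol against 4.1 kcal/mol): in eight of ten counted steps the barrier shifts the same way, by +1.7 kcal/mol at one end and +6.3 kcal/mol at the other. On the present step 5.6 kcal/mol plus 4.1 kcal/mol comes out at 9.7 kcal/mol, and the calculation in the conductor-like model of acetonitrile has 12.4 kcal/mol; the gap, 2.7 kcal/mol, lies outside the margin; without the 4.1 kcal/mol of the rule the gap is 6.8 kcal/mol. This step's gas-phase barrier is better taken from ωB97M-V/def2-TZVP, which on the same geometries gives 14.7 kcal/mol.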